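In `O=C=N[C-:7]=[NH2+:3].C[O:2][CH:5](C)[CH3:1]>>C[CH:5]=[CH2:1].C[O:2][CH:7](N=C=O)[NH2:3]`, C7 is drawn with a minus sign and stands between two nitrogens: N3, drawn with a plus sign, bears two hydrogens and is joined to C7 by a double bond, and the other nitrogen belongs to an isocyanate group. The second molecule is an ether. Its oxygen O2 bears a methyl group and C5, and C5 bears one hydrogen, a methyl group and the methyl carbon C1. H1 is one of the three hydrogens on C1.

Reading across the arrow, O2 leaves C5 and joins C7, and H1 leaves C1 and joins C7. So C7-O2 and C7-H1 form, while C5-O2 and C1-H1 break. C7-N3 drops to a single bond and C5-C1 rises to a double bond. One product is propene, `[CH2:1]=[CH:5]C`. In the other, `C[O:2][CH:7]([NH2:3])N=C=O`, C7 holds the methoxy group, the former H1, an amino group and the isocyanate group.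

How do the four bonds around O2 and H1 stand near the start of the stretch in which the bonds change? Two conventions are needed to answer that. Energies are given in electronic energy at B3LYP-D3(BJ)/def2-SVP in the gas phase, unless something else is named, and a barrier is counted from the complex of the two partners. Also, by bond order is meant the Wiberg bond order in the IAO basis. The atoms to watch are C7, H1, C1, C5 and O2. 3% into the stretch of the path in which the bonds change, the electronic energy at B3LYP-D3(BJ)/def2-SVP in the gas phase stands at 17.4 kcal/mol above the complex of the two partners; C7-H1 is 2.14 Å long (bond order 0.05), C7-O2 is 2.20 Å long (0.11), C1-H1 is 1.10 Å long (0.90), C5-O2 is 1.43 Å long (0.92).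

Where does the transition state lie? In the calculation, five of the six named atoms form a ring there: C7, O2, C5, C1 and H1. C7-N3 is the changing bond outside it. The transition state lies at 61% of the stretch of the path in which the bonds change, and judged by how far the bond changes have come, the transition state is central. The same four bonds are the ones to look at in this structure. 61% into the stretch of the path in which the bonds change, the electronic energy at B3LYP-D3(BJ)/def2-SVP in the gas phase stands at 48.6 kcal/mol above the complex of the two partners; C7-H1 is 1.73 Å long (bond order 0.23), C7-O2 is 1.52 Å long (0.77), C1-H1 is 1.20 Å long (0.68), C5-O2 is 1.76 Å long (0.54).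

How high is this saddle point? The climb to it comes out as a barrier in electronic energy above the complex of the two partners at B3LYP-D3(BJ)/def2-SVP in the gas phase that comes to 48.6 kcal/mol. Right beside it stands a barrier in electronic energy above the complex of the two partners at ωB97M-V/def2-TZVP//B3LYP-D3(BJ)/def2-SVP in the gas phase that comes to 54.7 kcal/mol.

Which of the two new bonds has come further at the transition state? C7-O2 is further along than C7-H1 at the transition state.

Do the bonds change together or one after the other? Along the path the bonds change in one stage. Within that stage, along the path C7-O2 changes before C7-H1, and along the path C7-O2 changes before C1-H1. For the two bonds to H1, along the path C1-H1 and C7-H1 change together. On the scale of the stretch, C7-O2 reaches half of its change at 41% of the stretch of the path in which the bonds change, C1-H1 reaches half of its change at 71% of that stretch and C7-H1 reaches half of its change at 72% of that stretch. For the carbon-oxygen bond of the ether, C5-O2 reaches half of its change at 65% of that stretch.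

What do C7, C1 and C5 hold towards the close of the stretch? The four bonds give the answer once more. 99% into the stretch of the path in which the bonds change, the electronic energy at B3LYP-D3(BJ)/def2-SVP in the gas phase stands at 6.6 kcal/mol above the complex of the two partners; C7-H1 is 1.11 Å long (bond order 0.86), C7-O2 is 1.40 Å long (0.91), C1-H1 is 2.06 Å long (0.04), C5-O2 is 2.10 Å long (0.09). The point at 99% of that stretch is not the path's end: its energy stands 24.9 kcal/mol above the minimum at the product end of the path. The calculation gives a reaction energy in electronic energy between the minima at the two ends of the path at B3LYP-D3(BJ)/def2-SVP in the gas phase that comes to -18.3 kcal/mol.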